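The 4-pyridyl member: `c1cc(-c2ccncc2)cc([C:3]2=[CH:8][C:1](=[O:4])[C:2](=[O:7])[O:6]2)c1>>c1cc(-c2ccncc2)cc([C:3]([CH:8]=[C:1]=[O:4])=[O:6])c1.[C-:2]#[O+:7]`

The isopropoxy member: `CC(C)Oc1cccc([C:3]2=[CH:8][C:1](=[O:4])[C:2](=[O:7])[O:6]2)c1>>CC(C)Oc1cccc([C:3]([CH:8]=[C:1]=[O:4])=[O:6])c1.[C-:2]#[O+:7]`

The two reactions shown share their class: either one, taken from left to right as drawn, is a loss of carbon monoxide from a furan-2,3-dione to an alpha-oxoketene.

One swap between the two: the 4-pyridyl member has a 4-pyridyl group where the isopropoxy member has an isopropoxy group. On both sides of the arrow, that group stands on the benzene ring, meta to the ring carbon that carries C3. The pyridine ring is attached through the carbon opposite its nitrogen, the isopropoxy group through its oxygen. The changed group is on none of the atoms whose bonds change and next to none of them; the benzene ring lies between it and C3.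

Left-hand side, both members: one molecule with a five-membered ring of O6, C2, C1, C8 and C3. C2 carries O7 and C1 carries O4, each as a carbonyl oxygen. C3 carries the benzene ring and is double-bonded to C8.

Right-hand side, both members: two molecules, an open-chain alpha-oxoketene with the benzene ring on C3, and carbon monoxide made of C2 and O7.

Gone on the right: O6-C2 breaks, which opens the ring, and C2-C1 breaks, which separates C2 from the chain. No pair of atoms unbonded on the left is bonded on the right. O6-C3 rises to a double bond, making C3 a ketone carbon. C8-C3 drops to a single bond. C1-C8 rises to a double bond, giving the ketene unit of C8, C1 and O4. C2-O7, double on the left, is a triple bond on the right.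

Right-hand side less left-hand side, taken between the separate, relaxed molecules of the two sides: that is either member's reaction energy; in the solvent model no structure is relaxed again: reactants and products stand as optimised in the gas phase; only the medium changes; the reaction energies stay electronic and at B3LYP-D3(BJ)/def2-SVP; lower means further towards the negative; at 1.0 kcal/mol or less apart, two reaction energies are too close to call.

The 4-pyridyl member has a reaction energy of 22.0 kcal/mol in the gas phase, the isopropoxy member one of 23.5 kcal/mol, so that the 4-pyridyl member lies 1.5 kcal/mol lower.

The reaction energies in a conductor-like polarizable continuum model of toluene are 22.9 kcal/mol (the 4-pyridyl member) and 24.1 kcal/mol (the isopropoxy member), so that the 4-pyridyl member lies 1.2 kcal/mol lower.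

The isopropoxy member's reaction energy less the 4-pyridyl member's equals the energy of an exchange on paper, in which the isopropoxy member's reaction runs forwards and the 4-pyridyl member's backwards.

Putting the conductor-like model of toluene in place of the gas phase shifts the 4-pyridyl member's reaction energy by +0.9 kcal/mol and the isopropoxy member's by +0.6 kcal/mol; the difference reads +1.5 kcal/mol in the gas phase and +1.2 kcal/mol in the conductor-like model of toluene and so changes by 0.3 kcal/mol.

For 341 pairs from 235 reactions of the class, a reaction energy shifts by 0.9 kcal/mol in the median, a difference by 0.2 kcal/mol (sizes only); eight in ten differences change by 0.5 kcal/mol at most; ranking is possible in the gas phase for 196 pairs: in the conductor-like model of toluene the ranking comes out the same in 190, opposite in none, too close to call in 6; that count includes this pair.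

For a pair of the class that was not counted, no correction is applied: the difference in the gas phase is taken over in the conductor-like model of toluene, and eight times out of ten that misses by 0.5 kcal/mol or less; the lower member stays the lower in 190 of 196 pairs that can be ranked; for a single reaction energy the median shift is 0.9 kcal/mol, two times the difference's 0.2 kcal/mol or more; the counts compare one setting with the other and give no verdict on the continuum model.

This pair: a change of 0.3 kcal/mol in the difference, within the 0.5 kcal/mol that covers eight pairs in ten; and the 4-pyridyl member keeps the lower reaction energy from the gas phase to the conductor-like model of toluene.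

How often such an estimate holds was counted on some computed cases of the class; for further cases it may hold less often.

With the geometries unchanged, a better level, ωB97M-V/def2-TZVP, gives gas-phase reaction energies of +14.0 kcal/mol for the 4-pyridyl member and +15.3 kcal/mol for the isopropoxy member.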